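`C/[CH:3]=[CH:8]/[CH:9]=[CH:2]/Cl.N#C[C:7]#[CH:5]`

The ring of atoms in which the bonds change has six members at the saddle point: C3, C8, C9 and C2 of one molecule, C5 and C7 of the other, and the reaction as drawn shows them all: `C/[CH:3]=[CH:8]/[CH:9]=[CH:2]/Cl.N#C[C:7]#[CH:5]>>C[C@@H:3]1[CH:8]=[CH:9][C@H:2](Cl)[C:7](C#N)=[CH:5]1`.

As drawn, from left to right, this step is a Diels-Alder reaction with an alkyne as the dienophile.

What does each molecule bring? The diene `C/[CH:3]=[CH:8]/[CH:9]=[CH:2]/Cl` is an open chain of five carbons. Four of them, C3, C8, C9 and C2, carry two double bonds, C3-C8 and C9-C2, joined through the single bond C8-C9. The fifth carbon is a methyl group on C3, and the other end of the diene, C2, carries a chlorine atom. Each of these two end carbons also bears one hydrogen. The dienophile `N#C[C:7]#[CH:5]` has the triple bond C5-C7. C5 bears one hydrogen, and C7 carries the cyano group.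

Which bonds join the two molecules? Two bonds form. C3-C5 forms, joining the methyl-bearing end of the diene to the hydrogen-bearing carbon of the alkyne. C2-C7 forms, joining the chlorine-bearing end of the diene to the carbon with the cyano group.

What changes inside each molecule? C3-C8 drops to a single bond, C9-C2 drops to a single bond, C8-C9 rises to a double bond, and C5-C7 drops to a double bond. No bond breaks.

What is new in the product? The product `C[C@@H:3]1[CH:8]=[CH:9][C@H:2](Cl)[C:7](C#N)=[CH:5]1` holds a new carbon ring, with C8-C9 and C5-C7 as its double bonds. C3 and C2 are now ring carbons with single bonds only, and each is drawn as a stereocentre.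

In this class two molecules meet at the saddle point; level, geometries and harmonic frequencies: B3LYP-D3(BJ)/def2-SVP; ideal gases, 298.15 K, 1 atm each; barriers count from the separated molecules.

A Gibbs free energy of activation adds to the electronic barrier the changes in zero-point energy, thermal enthalpy and, times minus the temperature, entropy.

In electronic energy 13.1 kcal/mol, in free energy 25.6 kcal/mol: this reaction's correction comes to +12.5 kcal/mol.

By itself the entropy term is +12.3 kcal/mol: two molecules that moved freely are one unit at the saddle point, and that motion is now vibration.

Over 78 counted reactions of the class: a median of +12.2 kcal/mol, +11.3 kcal/mol to +12.6 kcal/mol for four in five; here it lies inside that range.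

For a further reaction of the class: its electronic barrier plus 12.2 kcal/mol, margin 0.9 kcal/mol: enough in at least four of five counted reactions.

Here: 13.1 kcal/mol plus 12.2 kcal/mol makes 25.3 kcal/mol, against 25.6 kcal/mol computed: 0.3 kcal/mol apart, inside the margin. On the same geometries the more reliable ωB97M-V/def2-TZVP gives this step an electronic barrier of 20.3 kcal/mol.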